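In `CC/[N:2]=[C:6](\C)[CH-:9][N+:1]#[C:5]c1cccc(C#N)c1>>CC[n:2]1[c:6](C)[cH:9][n:1][c:5]1-c1cccc(C#N)c1` an ethyl group sits on N2 and a benzene ring on C5. As drawn, from left to right, this step is a ring closure of a C-imidoyl nitrile ylide to an imidazole. That benzene ring also carries a cyano group, meta to the ring carbon bonded to C5. The reactant, an open chain at its reacting atoms, runs N2, C6, C9, N1, C5. N2 is bonded to the ethyl group and, by a double bond, to C6. C6 carries a methyl group and a single bond to C9. C9 bears one hydrogen and the formal negative charge, and it is bonded to N1. N1 bears the formal positive charge and is joined to C5 by a triple bond. C5 has two neighbours as drawn, N1 and the benzene ring, and N2 has two as well, the ethyl carbon and C6. The two ends of the chain, N2 and C5, are the atoms that must be joined. One bond forms, C5-N2, and it closes a five-membered ring. C6-N2 drops to a single bond, and C9-C6 rises to a double bond. C5-N1, a triple bond in the reactant, is a double bond in the Kekulé form of the product. In that product C5 bears N1, N2 and the benzene ring, N2 bears C5, C6 and the ethyl group, and neither formal charge remains. In this class one molecule passes through the saddle point; its barriers here are measured from the reactant at its lowest located minimum, at B3LYP-D3(BJ)/def2-SVP, on that level's own geometries and harmonic frequencies, the gas ideal at 1 atm, 298.15 K. A free energy of activation holds more than the electronic barrier: the changes in zero-point energy and thermal enthalpy, and the entropy change times minus the temperature. A correction of -0.1 kcal/mol leads from this step's barrier of 1.7 kcal/mol in electronic energy to 1.6 kcal/mol in free energy. 77 of this class's steps give a median correction of +0.6 kcal/mol; their middle four fifths span +0.1 kcal/mol to +1.2 kcal/mol; the step told here lies under that range. With only the electronic barrier of a further step in hand: add 0.6 kcal/mol, keep 0.6 kcal/mol as margin; at least four of five counted steps lay inside. For this step the sum is 2.3 kcal/mol, the computed barrier 1.6 kcal/mol: a gap of 0.7 kcal/mol, outside the margin.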